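In the reaction `FC(F)[CH2:4][OH:3].FC(F)(F)[C:8](c1ccccc1Cl)=[O:9]>>FC(F)[CH:4]=[O:3].FC(F)(F)[C@@H:8](c1ccccc1Cl)[OH:9]`, the bonds H4-C8 and H3-O9 have to form, and the bonds H4-C4 and O3-H3 have to break. Two hydrogens change partners: H4 leaves C4 of the alcohol `[OH:3][CH2:4]C(F)F` for C8 of the ketone `[O:9]=[C:8](c1ccccc1Cl)C(F)(F)F`, and H3 leaves O3 for O9. C4-O3 rises to a double bond, and the alcohol becomes the aldehyde `[O:3]=[CH:4]C(F)F`. C8-O9 drops to a single bond, and the ketone becomes the secondary alcohol `[OH:9][C@H:8](c1ccccc1Cl)C(F)(F)F`. C4 carries a difluoromethyl group throughout. C8 carries a trifluoromethyl group and a benzene ring with a chlorine next to the point of attachment, and in the product it bears four different groups. Each side of the equation holds one alcohol and one carbonyl compound. The step drawn here, read from left to right, is an uncatalysed transfer of two hydrogens from an alcohol to a carbonyl group.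

The saddle point that connects the two sides and the minima on both sides were optimised at B3LYP-D3(BJ)/def2-SVP in the gas phase. The other four levels are single points on these geometries. How high is the barrier at the geometry's own level? How far does that number differ when only the functional changes, and how far when the basis set changes as well? What becomes of the reaction energy across the same levels?

Unless something else is named, an energy here is an electronic energy at B3LYP-D3(BJ)/def2-SVP in the gas phase and a barrier is counted from the separated molecules. With the basis set held, going from B3LYP-D3(BJ)/def2-SVP to ωB97X-D/def2-SVP//B3LYP-D3(BJ)/def2-SVP, in electronic energy in the gas phase, raises the barrier, counted from the separated molecules, by 4.1 kcal/mol. With the basis set changed as well, going from B3LYP-D3(BJ)/def2-SVP to ωB97X-D/def2-TZVP//B3LYP-D3(BJ)/def2-SVP, in electronic energy in the gas phase, raises the barrier, counted from the separated molecules, by 11.1 kcal/mol. Two further functionals on that basis set complete the comparison. For the first of them, going from B3LYP-D3(BJ)/def2-SVP to PBE0-D3(BJ)/def2-TZVP//B3LYP-D3(BJ)/def2-SVP, in electronic energy in the gas phase, raises the barrier, counted from the separated molecules, by 5.1 kcal/mol. For the second, going from B3LYP-D3(BJ)/def2-SVP to ωB97M-V/def2-TZVP//B3LYP-D3(BJ)/def2-SVP, in electronic energy in the gas phase, raises the barrier, counted from the separated molecules, by 10.8 kcal/mol.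

Now the barriers themselves, in the same order of levels. The sequence opens with a 20.2 kcal/mol barrier above the separated molecules, in electronic energy at B3LYP-D3(BJ)/def2-SVP in the gas phase. The first single point gives a 24.3 kcal/mol barrier above the separated molecules, in electronic energy at ωB97X-D/def2-SVP//B3LYP-D3(BJ)/def2-SVP in the gas phase. The second gives a 31.3 kcal/mol barrier above the separated molecules, in electronic energy at ωB97X-D/def2-TZVP//B3LYP-D3(BJ)/def2-SVP in the gas phase. The third comes out at a 25.3 kcal/mol barrier above the separated molecules, in electronic energy at PBE0-D3(BJ)/def2-TZVP//B3LYP-D3(BJ)/def2-SVP in the gas phase. The fourth comes out at a 31.0 kcal/mol barrier above the separated molecules, in electronic energy at ωB97M-V/def2-TZVP//B3LYP-D3(BJ)/def2-SVP in the gas phase.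

The two sides of the equation remain to be set against each other, level by level. The geometry's own level gives a reaction energy of 0.3 kcal/mol between the separate, relaxed molecules of the two sides, in electronic energy at B3LYP-D3(BJ)/def2-SVP in the gas phase. Next in the sequence stands a reaction energy of -0.6 kcal/mol between the separate, relaxed molecules of the two sides, in electronic energy at ωB97X-D/def2-SVP//B3LYP-D3(BJ)/def2-SVP in the gas phase. The calculation continues with a reaction energy of -0.3 kcal/mol between the separate, relaxed molecules of the two sides, in electronic energy at ωB97X-D/def2-TZVP//B3LYP-D3(BJ)/def2-SVP in the gas phase. The third single point yields a reaction energy of 0.6 kcal/mol between the separate, relaxed molecules of the two sides, in electronic energy at PBE0-D3(BJ)/def2-TZVP//B3LYP-D3(BJ)/def2-SVP in the gas phase. The fourth yields a reaction energy of -0.6 kcal/mol between the separate, relaxed molecules of the two sides, in electronic energy at ωB97M-V/def2-TZVP//B3LYP-D3(BJ)/def2-SVP in the gas phase.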